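`Clc1ccc([CH:1]=[N+:7]=[N-:8])cc1.FC(F)[C:5]#[CH:9]>>FC(F)[C:5]1=[CH:9][N:8]=[N:7][C@H:1]1c1ccc(Cl)cc1`

`Clc1ccc([CH:1]=[N+:7]=[N-:8])cc1.N#CC[C:5]#[CH:9]>>N#CC[C:5]1=[CH:9][N:8]=[N:7][C@@H:1]1c1ccc(Cl)cc1`

Each of the two reactions drawn here, read from left to right, is a 1,3-dipolar cycloaddition of a diazo compound to an alkyne.

In both the difluoromethyl member and the cyanomethyl member, the diazo partner is the same molecule. Its carbon C1 carries one hydrogen and a benzene ring with a chlorine para to C1. C1 is double-bonded to N7, which is double-bonded to the terminal N8; N7 has the formal positive charge and N8 the formal negative charge. The partner in each reaction is a terminal alkyne, with C5 triple-bonded to C9 and C9 carrying a hydrogen. Both reactions join the same atoms: C1-C5 forms and N8-C9 forms, closing a ring across the two ends of the diazo unit. No bond breaks as drawn. C1-N7 drops to a single bond, and C5-C9 goes from a triple bond to a double bond. The one change between the reactions is the group on C5. The difluoromethyl member has a carbon there bearing two fluorines and a hydrogen. The cyanomethyl member has a methylene carbon there, bonded in turn to a cyano group. In each case the group is attached directly to a reacting atom, one that acquires a new bond to C1. Each product has a five-membered ring running C1, C5, C9, N8, N7, with double bonds between C5 and C9 and between N7 and N8. C1 is now a saturated ring carbon bearing the chlorophenyl ring and a hydrogen, and the varied group stays on the neighbouring ring atom C5.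

The kind of energy and the medium stay the same throughout: electronic energy, in the gas phase; no structure is optimised anew for either level: the geometries are those of B3LYP-D3(BJ)/def2-SVP; a barrier means, for both members, the height above the separated molecules; which barrier is the lower is said only for gaps over 1.0 kcal/mol.

For the difluoromethyl member the barrier at M06-2X/def2-TZVP is 13.0 kcal/mol, for the cyanomethyl member it is 14.6 kcal/mol, a gap of 1.6 kcal/mol with the difluoromethyl member as the lower.

At ωB97M-V/def2-TZVP, the difluoromethyl member has a barrier of 11.3 kcal/mol and the cyanomethyl member one of 12.7 kcal/mol, a gap of 1.4 kcal/mol with the difluoromethyl member as the lower.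

From M06-2X/def2-TZVP to ωB97M-V/def2-TZVP the difluoromethyl member's barrier moves by -1.7 kcal/mol and the cyanomethyl member's by -1.9 kcal/mol; the cyanomethyl member's barrier less the difluoromethyl member's makes a gap of +1.6 kcal/mol before the change and of +1.4 kcal/mol after, a move of 0.2 kcal/mol.

For the 329 pairs counted in this class, which 315 reactions make up, a barrier's move has a median size of 1.7 kcal/mol, a gap's move one of 0.2 kcal/mol, and eight of ten gaps move by no more than 0.5 kcal/mol; the order that is called at M06-2X/def2-TZVP, in 252 pairs, stands at ωB97M-V/def2-TZVP in 239, is turned round in none and is too close to call in 13; the count takes in this pair too.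

As for a further pair of this class, the gap at M06-2X/def2-TZVP stands for the gap at ωB97M-V/def2-TZVP, give or take 0.5 kcal/mol in eight cases of ten; the barriers themselves move at least twice as far: 1.7 kcal/mol in the median against 0.2 kcal/mol; how true either level is lies outside these numbers.

Here the gap moves by 0.2 kcal/mol, which is within the allowance of 0.5 kcal/mol; the difluoromethyl member has the lower barrier at M06-2X/def2-TZVP and at ωB97M-V/def2-TZVP alike: the order holds.

How often such an estimate holds was counted on some computed cases of the class; for further cases it may hold less often.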